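`[CH2:1]=[O+:7][O-:4].FC(F)C[OH:3]`

Two bonds have to be made, C1-O3 and O4-H3, and one has to be broken, O3-H3, in the reaction as drawn: `[CH2:1]=[O+:7][O-:4].FC(F)C[OH:3]>>FC(F)C[O:3][CH2:1][O:7][OH:4]`. The left-hand partner, `[CH2:1]=[O+:7][O-:4]`, has three heavy atoms in a chain: the carbon C1, the central oxygen O7 and the terminal oxygen O4. C1 is a methylene end, bearing two hydrogens and no other group. It is drawn double-bonded to O7, which carries a formal positive charge, and O7 is singly bonded to O4, which carries a formal negative charge. The right-hand partner, `FC(F)C[OH:3]`, is an alcohol, difluoroethanol. Its oxygen O3 carries the hydrogen H3 and a methylene group, and that methylene group is bonded to a difluoromethyl group. The two fluorine atoms therefore stand on the carbon next to that methylene group, and neither is attached to a reacting atom.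

As drawn, from left to right, this step is a gas-phase addition of the O-H bond of a single water or alcohol molecule across a carbonyl oxide.

Read from the drawn structures, the step joins the alcohol oxygen O3 to the methylene end C1, and C1-O3 forms. The hydrogen H3 passes from O3 to the terminal oxygen O4: O3-H3 breaks and O4-H3 forms, all in the same step. C1-O7 drops to a single bond. O7 and O4 remain joined to each other, and in the product, `FC(F)C[O:3][CH2:1][O:7][OH:4]`, they make up a hydroperoxide group with H3 at its terminal oxygen. C1 in that product bears its two hydrogens and two oxygens, O3 and O7, and it has four single bonds. O3 is now bonded to C1 and to the methylene group of the difluoroethyl chain. The product is drawn with no formal charge on any atom. All atoms of both partners end up in this one molecule. The chain on O3 comes through unchanged as drawn: each of its carbon-fluorine bonds and its carbon-carbon bond stands in the alcohol and in the product alike.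

A bond's progress is the share made of its change in Wiberg bond order from end to end of the path; the energies, electronic, in the gas phase, at B3LYP-D3(BJ)/def2-SVP, count from the complex of the two partners. This step's barrier is 5.9 kcal/mol and its reaction energy -36.9 kcal/mol. The saddle point has C1-O3 at 2.08 Å (bond order 0.30), O4-H3 at 1.45 Å (bond order 0.28) and O3-H3 at 1.07 Å (bond order 0.60). At the saddle point the three forming and breaking bonds have come 23% of their way on the mean; its class, 79 steps computed alike, has a median of 27%, with eight of ten from 20% to 32%: this step lies inside that span. Cut in two at their median reaction energy, -31.0 kcal/mol, these steps part so: the more downhill half has its saddle points at a median of 23%, the other half at 29%: in this class the bonds have come less far at the saddle points of the more downhill steps; this step is of the more downhill half. Three classes, computed alike and ordered by their median reaction energies, each with that median and, behind it, the median of how far the bonds have come at its saddle points: 30 steps of the kind a gas-phase four-centre addition of a single alcohol molecule across the two carbons of a ketene: -38.7 kcal/mol, 46%; this step's own class, 79 steps: -31.0 kcal/mol, 27%; 133 steps of the kind an uncatalysed transfer of two hydrogens from an alcohol to a carbonyl group: +6.0 kcal/mol, 51%. Within 7 points of the median of this step's class: there lie eight of ten or more of its steps, and so much a next step of the class has to allow for; less far the more downhill that next step is.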